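Every member of this series starts from the same diene, `O=[N+]([O-])/[CH:1]=[CH:9]/[CH:3]=[CH2:2]`, in which C1 carries the nitro group and C2 is the bare methylene end. The partner is an aldehyde, and the reaction of the 3,5-difluorophenyl member is drawn in full as `O=[N+]([O-])/[CH:1]=[CH:9]/[CH:3]=[CH2:2].Fc1cc(F)cc(C[CH:6]=[O:7])c1>>O=[N+]([O-])[C@H:1]1[CH:9]=[CH:3][CH2:2][C@@H:6](Cc2cc(F)cc(F)c2)[O:7]1`. C6 is the aldehyde carbon and O7 its oxygen. Besides its hydrogen, C6 bears a methylene group, and the substituent on that methylene is the one place where the members differ. The nitro group thus stands directly on a reacting atom, while the varied substituent stands one atom away from C6, on the methylene attached to it.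

Two bonds form in every member, C2-C6 and C1-O7. In the same step C6-O7 drops to a single bond, C2-C3 drops to a single bond, C9-C1 drops to a single bond, and C3-C9 rises to a double bond. At the transition state of each member the reacting atoms form a ring of six atoms. The ring drawn in the product, `O=[N+]([O-])[C@H:1]1[CH:9]=[CH:3][CH2:2][C@@H:6](Cc2cc(F)cc(F)c2)[O:7]1`, contains C1, C9, C3, C2, C6 and O7. The nitro group stays on C1, beside the ring oxygen, and the double bond of the new ring joins C9 and C3. The substituted methylene stays outside this ring, on C6.

As drawn, the members fall into three groups. In the fluoro member, `O=CCF`, a fluorine atom stands directly on the methylene, and this aldehyde has no ring at all. The other five place a ring on that methylene. Four of these rings are built of carbon alone and carry halogen. In `O=CCc1ccc(F)cc1` and `O=CCc1ccc(Br)cc1` one halogen atom, fluorine in the first and bromine in the second, lies opposite the ring carbon attached to the methylene. In `O=CCc1cc(F)cc(F)c1` two fluorine atoms stand on the ring, each with one ring carbon between it and that point of attachment, and in `O=CCc1c(F)c(F)c(F)c(F)c1F` fluorine occupies all five free ring positions. The third group is the 3-pyridyl member alone, `O=CCc1cccnc1`, whose ring holds a nitrogen atom in place of a carbon, with one ring carbon between that nitrogen and the point of attachment, and which carries no halogen.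

Three questions are open for these six aldehydes. How high is the barrier in each case? Which other quantity changes from member to member along with it? And how long are C2-C6 and C1-O7 at the transition state?

The energies come in here. Unless something else is named, an energy here is an electronic energy at ωB97M-V/def2-TZVP on geometries from B3LYP-D3(BJ)/def2-SVP in the gas phase and a barrier is counted from the separated molecules.

It is convenient to take the barriers in pairs. Starting with the ring bearing two fluorine atoms and the aldehyde with a fluorine atom on its methylene, the barrier in electronic energy above the separated molecules at ωB97M-V/def2-TZVP//B3LYP-D3(BJ)/def2-SVP in the gas phase for the 3,5-difluorophenyl member, 25.4 kcal/mol, and that for the fluoro member, 24.9 kcal/mol, are about the same. For the ring with nitrogen and the ring with one fluorine atom, the barrier in electronic energy above the separated molecules at ωB97M-V/def2-TZVP//B3LYP-D3(BJ)/def2-SVP in the gas phase for the 3-pyridyl member, 26.3 kcal/mol, and that for the 4-fluorophenyl member, 25.6 kcal/mol, are about the same. The pair that remains sets the bromine-bearing ring beside the ring with five fluorine atoms, and here the barrier in electronic energy above the separated molecules at ωB97M-V/def2-TZVP//B3LYP-D3(BJ)/def2-SVP in the gas phase for the 4-bromophenyl member, 25.1 kcal/mol, and that for the pentafluorophenyl member, 25.9 kcal/mol, are about the same. The six members as a whole cover a range of 1.4 kcal/mol between the lowest and the highest value of the barrier in electronic energy above the separated molecules at ωB97M-V/def2-TZVP//B3LYP-D3(BJ)/def2-SVP in the gas phase in the series.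

The reaction energy is the first quantity to examine. How does it run across the six aldehydes? In rising order of the reaction energy in electronic energy between the separate, relaxed molecules of the two sides at ωB97M-V/def2-TZVP//B3LYP-D3(BJ)/def2-SVP in the gas phase: the fluoro member, -31.7 kcal/mol; the 3,5-difluorophenyl member, -30.5 kcal/mol, and the 4-bromophenyl member, -30.3 kcal/mol, and the pentafluorophenyl member, -30.1 kcal/mol, and the 3-pyridyl member, -29.9 kcal/mol, and the 4-fluorophenyl member, -29.8 kcal/mol, about the same.

The transition state itself remains to be examined. Bond orders are Wiberg bond orders in the IAO basis and charges are IAO charges, at B3LYP-D3(BJ)/def2-SVP. Where does this saddle point lie along the path? The transition state is central in all six members. The optimised structures have C2-C6 at 1.97 Å and C1-O7 at 2.04 Å at the transition state of the 3,5-difluorophenyl member, C2-C6 at 1.97 Å and C1-O7 at 2.04 Å at the transition state of the 4-bromophenyl member and C2-C6 at 1.97 Å and C1-O7 at 2.04 Å at the transition state of the 4-fluorophenyl member. The three members left have C2-C6 at 1.99 Å and C1-O7 at 2.02 Å at the transition state of the pentafluorophenyl member, C2-C6 at 2.01 Å and C1-O7 at 1.99 Å at the transition state of the 3-pyridyl member and C2-C6 at 2.00 Å and C1-O7 at 2.02 Å at the transition state of the fluoro member.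

Which of the two new bonds has come further? At the transition state of the 3,5-difluorophenyl member, C1-O7 is less advanced than C2-C6, and at the transition state of the 4-bromophenyl member, C2-C6 is further along than C1-O7. Among the other halogen-bearing rings, C2-C6 is further along than C1-O7 at the transition state of the 4-fluorophenyl member, and at the transition state of the pentafluorophenyl member, C1-O7 is less advanced than C2-C6.

A charge comes next, at C6, the reacting atom attached to the varied methylene. What does the calculation assign to this atom in each member? The three aldehydes with a ring and a single kind of halogen in the lead pair and its neighbour come out with C6 with a charge of 0.17 e at the transition state of the 3,5-difluorophenyl member, C6 with a charge of 0.17 e at the transition state of the 4-bromophenyl member and C6 with a charge of 0.17 e at the transition state of the 4-fluorophenyl member. The remaining structures carry C6 with a charge of 0.17 e at the transition state of the pentafluorophenyl member, C6 with a charge of 0.17 e at the transition state of the 3-pyridyl member and C6 with a charge of 0.15 e at the transition state of the fluoro member.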